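`C[N+:5]([B-:3](F)(F)[CH2:4][C:7](c1ccccc1Cl)=[CH2:2])=[CH2:6]>>C[N:5]([B:3](F)F)[CH2:6][CH2:2][C:7](c1ccccc1Cl)=[CH2:4]`

`C[N+:5]([B-:3](F)(F)[CH2:4][C:7](c1cccc(C#N)c1)=[CH2:2])=[CH2:6]>>C[N:5]([B:3](F)F)[CH2:6][CH2:2][C:7](c1cccc(C#N)c1)=[CH2:4]`

The two reactions drawn here belong to one class: read from left to right, each is a transfer of the allyl group from boron to the imine carbon within the adduct of an allylborane with an imine, over a ring of six, giving an aminoborane.

The single change between the two structures is the aryl group on C7: a phenyl ring with chlorine at the ring carbon next to the point of attachment in the 2-chlorophenyl member, and a phenyl ring with a cyano group at the ring carbon one position on from that neighbour in the 3-cyanophenyl member. The rest of the reactant is the same in both. B3 bears two fluorine atoms, the allyl chain through C4, and N5, and it carries a formal negative charge. N5 bears a methyl group and a double bond to the methylene carbon C6, and it carries a formal positive charge. In the allyl chain, C4 is a methylene carbon bonded to C7, and C7 is doubly bonded to the methylene end C2. The reacting atoms run from B3 through C4, C7, C2, C6 and N5 back to B3. In both members, C2-C6 forms and C4-B3 breaks. C7-C4 rises to a double bond, while C2-C7 and N5-C6 each drop to a single bond. The aryl group therefore stands on C7, an atom that neither forms nor breaks a sigma bond, and C7 is directly bonded to both C2 and C4. Each product is a neutral aminoborane: N5 bears the methyl group, a difluoroboryl group and the chain through C6 and C2, which ends in the aryl-bearing alkene C7-C4 with its methylene end at C4.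

Two barriers that lie 1.0 kcal/mol or less apart count as too close to call; one set of geometries, from the gas phase, serves both media; the barriers are given in electronic energy, all of them at B3LYP-D3(BJ)/def2-SVP; both members' barriers are counted from the reactant at its lowest located minimum. The members are compared by their boat transition states, and the chair ones are left out.

In the gas phase, the 2-chlorophenyl member has a barrier of 15.1 kcal/mol and the 3-cyanophenyl member one of 13.6 kcal/mol; the 3-cyanophenyl member's is the lower by 1.5 kcal/mol.

For the 2-chlorophenyl member the barrier in a conductor-like polarizable continuum model of acetonitrile is 17.8 kcal/mol, for the 3-cyanophenyl member it is 15.8 kcal/mol, a gap of 2.0 kcal/mol with the 3-cyanophenyl member as the lower.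

With the change of medium the 2-chlorophenyl member's barrier moves by +2.7 kcal/mol and the 3-cyanophenyl member's by +2.2 kcal/mol; the gap between the two, counted as the 3-cyanophenyl member's barrier less the 2-chlorophenyl member's, changes from -1.5 kcal/mol to -2.0 kcal/mol, by 0.5 kcal/mol.

Among 101 counted pairs that 97 reactions of the class form, 2.2 kcal/mol is the median size of a barrier's move and 0.5 kcal/mol that of a gap's; eight of ten gaps move by 1.0 kcal/mol or less; 71 of the pairs have a gap that is called in the gas phase: in the conductor-like model of acetonitrile the order is kept in 61 of these, turned round in none and too close to call in 10; this pair is among those counted.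

When a further pair of the class is taken up, the gap in the gas phase carries over to the conductor-like model of acetonitrile as it is, within 1.0 kcal/mol in eight cases of ten; against a gap's 0.5 kcal/mol, a barrier's own median move is 2.2 kcal/mol: twice as much or more; these numbers leave aside how near the continuum model comes to the truth.

This pair's gap moves by 0.5 kcal/mol, within the allowance of 1.0 kcal/mol; the order of the two holds, with the 3-cyanophenyl member the lower in the gas phase as in the conductor-like model of acetonitrile.

How often such an estimate holds was counted on some computed cases of the class; for further cases it may hold less often.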